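A: `C[C:2]1(C)N=C[O:5][CH2:4]1>>C[CH:2](C)/N=C\[O+:5]=[CH-:4]` and `C/[C:12](=[N:3]/[NH:8]O)[CH2:11]C>>C[CH3:11].C[C-:12]=[N+:3]=[N:8]O`. Do the two barriers keep their order and their distance from each other on the way from electronic energy to free energy?

B: Structures come before any number. What is the reactant of the first reaction?

A: It is a five-membered ring with one oxygen and one nitrogen in it. Written with its labels it is `C[C:2]1(C)N=C[O:5][CH2:4]1`. C2 is bonded to the nitrogen, and the nitrogen is doubly bonded to a carbon that bears one hydrogen. That carbon is bonded to O5, O5 to C4, and C4 to C2. C2 carries two methyl groups and has no hydrogen of its own. C4 is a methylene carbon, and H4 is one of its two hydrogens.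

B: Which bonds change?

A: C2-C4 breaks, and the ring is open. C4-H4 breaks and C2-H4 forms: the hydrogen goes from one carbon to the neighbouring carbon. C4-O5 rises to a double bond.

B: And what is there at the end?

A: An open chain, `C[CH:2](C)/N=C\[O+:5]=[CH-:4]`. C2 now holds the former H4 beside its two methyl groups, which makes an isopropyl group on the nitrogen. The carbon-nitrogen double bond is still in place. At the other end C4 keeps one hydrogen and has a negative formal charge, while O5 next to it has a positive one.

B: What shape does the transition state have?

A: Three of the four named atoms, C2, C4 and H4, form a ring there, and a bond that changes lies outside it.

B: Now the second reaction.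

A: Its reactant `C/[C:12](=[N:3]/[NH:8]O)[CH2:11]C` is an open chain from the start. C12 is doubly bonded to N3 and bears a methyl group and an ethyl group, whose methylene carbon is C11. N3 is singly bonded to N8. N8 carries a hydroxyl group and H8.

B: What changes there?

A: C11-C12 breaks, which frees the ethyl group. N8-H8 breaks and C11-H8 forms: the hydrogen goes from nitrogen to the departing carbon. N8-N3 rises to a double bond.

B: And the products?

A: `C[CH3:11]` is ethane, made of the ethyl group and H8. The other is `C[C-:12]=[N+:3]=[N:8]O`. It keeps the methyl group on C12 and the hydroxyl group on N8. N3 now has a double bond to each of its two neighbours and a positive formal charge, and C12 has a negative one.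

B: Where are the two alike, going by the drawings?

A: In each, one bond forms and two break. The new bond joins a hydrogen to a carbon, and one of the broken bonds is a carbon-carbon bond. In each, a single bond next to the action becomes a double bond. Each ends with a carbon of negative formal charge beside a heteroatom of positive formal charge.

B: And where do they differ?

A: One starts from a ring, the other from a chain. One hydrogen leaves a carbon, the other a nitrogen. One moves to the atom next door, the other to an atom three bonds along the chain. The atom with the positive charge is oxygen in one product and nitrogen in the other. On the count of molecules, the second reaction's one reactant molecule ends as two molecules, the first reaction's stays one; in both a hydrogen is among the atoms whose bonds form or break.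

B: How are the barriers defined?

A: All barriers here stand at ωB97M-V/def2-TZVP on geometries from B3LYP-D3(BJ)/def2-SVP in the gas phase; each barrier is counted from the minimum at the reactant end of the path. The frequencies at B3LYP-D3(BJ)/def2-SVP give the zero-point and thermal terms; the temperature is 298.15 K.

A: For the first reaction, in kcal/mol: 88.5 in electronic energy, 84.5 with zero-point energy, 84.6 as an enthalpy, 84.6 as a free energy (harmonic, 1 atm), 84.3 as a free energy (low modes after Grimme, 1 M).

A: From electronic energy to free energy, the second reaction's barrier in kcal/mol reads 85.7, 80.1 (zero-point energy added), 80.4 (enthalpy), 79.2 (free energy, harmonic, 1 atm), 79.5 (free energy, low modes after Grimme, 1 M).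

B: What does zero-point energy do to each barrier?

A: In the calculation, zero-point energy shifts the second reaction's barrier by -5.6 kcal/mol and the first reaction's by -4.0 kcal/mol; 1.6 kcal/mol lies between the two steps, and the lower one is the second reaction's.

B: Which single step has the greatest size in each reaction?

A: Going along each row, the largest single step in size is the same in both reactions, zero-point energy: -4.0 kcal/mol in the first, -5.6 kcal/mol in the second.

B: How do these zero-point steps stand among other computed reactions of the same sort?

A: Among the 5,426 computed reactions in which one molecule stays one the zero-point step has a median of -2.2 kcal/mol and its first and last tenth at -3.9 kcal/mol and -0.9 kcal/mol: the first reaction's, -4.0 kcal/mol, lies below the first. Among the 1,593 computed reactions in which one molecule ends as more the zero-point step has a median of -4.2 kcal/mol and its first and last tenth at -6.1 kcal/mol and -2.3 kcal/mol: the second reaction's, -5.6 kcal/mol, lies between these two tenths.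

B: The fifth kind of energy also changes the standard state. What does that change do?

A: From 1 atm to 1 M neither free-energy barrier moves: in each reaction one species becomes one saddle point.

B: Back to order and distance, then.

A: For this pair, in electronic energy the first reaction's barrier is the higher by 2.8 kcal/mol, in free energy (low modes after Grimme, 1 M) by 4.8 kcal/mol: the gap has grown by 2.0 kcal/mol.

B: How does the pair stand among pairs of its kind?

A: As in 73 of 100 pairs of this kind, the reaction whose molecule ends as more has the lower zero-point step.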